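Bonds to make in `c1coc(/[CH:4]=[CH:8]/[CH:7]=[CH2:9])c1.C1COC([CH:1]=[O:3])O1>>c1coc([C@@H:4]2[CH:8]=[CH:7][CH2:9][O:3][C@@H:1]2C2OCCO2)c1`: C4-C1 and C9-O3. Nothing is drawn as breaking outright. C8-C7 rises to a double bond, while C4-C8, C7-C9 and C1-O3 each drop to a single bond.

As drawn, from left to right, this step is a hetero-Diels-Alder reaction of a diene with a heterodienophile.

Reading the drawing: C4 carries the furan ring and C1 carries the dioxolane ring. These two carbons end up as neighbours in the new ring of six atoms, which runs C4, C8, C7, C9, O3, C1 and closes back on C4. The saddle point and the minima on both sides were optimised at B3LYP-D3(BJ)/def2-SVP, and every other level below is a single point on those structures. The saddle point is endo, with the reacting atoms in a ring of six atoms.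

Open questions for me: how high is the barrier to forming C4-C1 and C9-O3? What does the reaction energy come to? And how far apart do these numbers land from one level to the next?

Unless the sentence names something else, read every energy as electronic energy at B3LYP-D3(BJ)/def2-SVP in the gas phase and every barrier as measured from the separated molecules. For the barrier, the calculation gives a barrier of 15.8 kcal/mol at B3LYP-D3(BJ)/def2-SVP in the gas phase, in electronic energy, above the separated molecules. Across the whole step it finds a -21.1 kcal/mol reaction energy at B3LYP-D3(BJ)/def2-SVP in the gas phase, in electronic energy, between the separate, relaxed molecules of the two sides.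

Now the single points, one functional after another, one basis set after another. The structures stay fixed through all of this; only the level of the energy differs.

What comes out with the next functional? The climb to the saddle point appears as a barrier of 13.6 kcal/mol at PBE0-D3(BJ)/def2-SVP//B3LYP-D3(BJ)/def2-SVP in the gas phase, in electronic energy, above the separated molecules. The step as a whole comes with a -29.9 kcal/mol reaction energy at PBE0-D3(BJ)/def2-SVP//B3LYP-D3(BJ)/def2-SVP in the gas phase, in electronic energy, between the separate, relaxed molecules of the two sides. Going from B3LYP-D3(BJ)/def2-SVP to PBE0-D3(BJ)/def2-SVP//B3LYP-D3(BJ)/def2-SVP, in electronic energy in the gas phase, lowers the barrier, counted from the separated molecules, by 2.2 kcal/mol.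

Same functional, other basis set. Here the saddle point stands at a barrier of 18.1 kcal/mol at PBE0-D3(BJ)/def2-TZVP//B3LYP-D3(BJ)/def2-SVP in the gas phase, in electronic energy, above the separated molecules. For the two sides of the step, the number is a -23.5 kcal/mol reaction energy at PBE0-D3(BJ)/def2-TZVP//B3LYP-D3(BJ)/def2-SVP in the gas phase, in electronic energy, between the separate, relaxed molecules of the two sides. Going from B3LYP-D3(BJ)/def2-SVP to PBE0-D3(BJ)/def2-TZVP//B3LYP-D3(BJ)/def2-SVP, in electronic energy in the gas phase, raises the barrier, counted from the separated molecules, by 2.3 kcal/mol.

Last functional, taking the two basis sets in the same order. The saddle point now comes with a barrier of 18.2 kcal/mol at ωB97X-D/def2-SVP//B3LYP-D3(BJ)/def2-SVP in the gas phase, in electronic energy, above the separated molecules. Between the two sides there is a -29.0 kcal/mol reaction energy at ωB97X-D/def2-SVP//B3LYP-D3(BJ)/def2-SVP in the gas phase, in electronic energy, between the separate, relaxed molecules of the two sides. Going from B3LYP-D3(BJ)/def2-SVP to ωB97X-D/def2-SVP//B3LYP-D3(BJ)/def2-SVP, in electronic energy in the gas phase, raises the barrier, counted from the separated molecules, by 2.4 kcal/mol.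

One level remains. Its single point on the saddle point yields a barrier of 23.4 kcal/mol at ωB97X-D/def2-TZVP//B3LYP-D3(BJ)/def2-SVP in the gas phase, in electronic energy, above the separated molecules. On the same structures, the two sides are separated by a -21.6 kcal/mol reaction energy at ωB97X-D/def2-TZVP//B3LYP-D3(BJ)/def2-SVP in the gas phase, in electronic energy, between the separate, relaxed molecules of the two sides. Going from B3LYP-D3(BJ)/def2-SVP to ωB97X-D/def2-TZVP//B3LYP-D3(BJ)/def2-SVP, in electronic energy in the gas phase, raises the barrier, counted from the separated molecules, by 7.6 kcal/mol.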